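Notes to self on a pair of four-centre exchanges. Begin with the drawings. The amino member is `C=[CH2:3].N[N:7](O)[CH:8]=O>>C=[CH:3][CH:8]=O.N[NH:7]O`, the hydrogen member `C=[CH2:3].O=[CH:8][NH:7]O>>C=[CH:3][CH:8]=O.O[NH2:7]`. Ethene is the same partner in both: C3 is one of its two carbons and H3 is a hydrogen on it. The other partner has N7 bonded to the formyl carbon C8 and to a hydroxyl group. The third group on N7 is what varies: an amino group in `N[N:7](O)[CH:8]=O`, a plain hydrogen in `O=[CH:8][NH:7]O`. The change therefore sits directly on a reacting atom, the one whose bond N7-C8 breaks and whose bond N7-H3 forms. C8 is one bond further off, C3 and H3 belong to the other molecule. The remaining two changes are that C8-C3 forms and C3-H3 breaks, giving `C=[CH:3][CH:8]=O` in both cases, with `N[NH:7]O` or `[NH2:7]O` beside it. At the saddle point the reacting atoms C3, H3, N7 and C8 form a ring of four atoms.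

What would one expect from the structures alone? The forecaster reasoned that an amino group would put N7 between two atoms with lone pairs. It reasoned that their repulsion would push up the lone pair on N7 and would cut down its sharing with the carbonyl group. The forecaster expected the bond from N7 to the formyl carbon to be easier to stretch for that reason. It also thought that the raised lone pair should take up the incoming hydrogen more readily. The forecaster expected the amino member to have the lower barrier, with a small gap between the two.

Convention for the energies: what follows is electronic energy at B3LYP-D3/TZVP in the gas phase wherever nothing else is named, with each barrier counted from the separate reactants, each as the data set optimised it on its own. The energies are the RGD1 data set's own, at B3LYP-D3/TZVP; the set assigned each saddle point to its reaction with a trained classifier and reports no path followed from any of them at a DFT level; bond orders and charges are ours, at B3LYP-D3(BJ)/def2-SVP on the data set's geometries. On which member comes out below the other, the blind forecast that the amino member would have the lower barrier holds: the barrier in electronic energy at B3LYP-D3/TZVP in the gas phase (above the separate reactants, each as the data set optimised it on its own) for the hydrogen member, 67.3 kcal/mol, is higher than that for the amino member, 61.1 kcal/mol. For the size of the difference: the blind forecast of 2.0 kcal/mol for the gap by which the amino member would lie below the other, both barriers taken in electronic energy at B3LYP-D3/TZVP in the gas phase (above the separate reactants, each as the data set optimised it on its own), came out 4.2 kcal/mol too small. Written down once as the effect of the one change, the barrier in electronic energy at B3LYP-D3/TZVP in the gas phase (above the separate reactants, each as the data set optimised it on its own) of the amino member lies 6.2 kcal/mol below that of the hydrogen member.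

Now the two saddle points side by side. A word on the bookkeeping: the bond orders are of Wiberg's kind, in the IAO basis, at B3LYP-D3(BJ)/def2-SVP on the data set's geometries. The varied group stands on N7. The bonds to ask about are N7-C8 and N7-H3, then C3-H3 and C8-C3. Across all four, the two members are about the same in the C8-C3 distance, the N7-H3 distance, the C3-H3 distance, the N7-C8 distance, the mean share of their change in bond order that the four forming and breaking bonds have made and the synchronicity, all at the transition state. On where the saddle point lies between the two sides, the transition state is central in both members. One fact is specific to a single member: at the transition state of the hydrogen member, C3-H3 is further along than N7-C8. What remains is where the step comes out in energy: the reaction energy in electronic energy at B3LYP-D3/TZVP in the gas phase (between the molecules of the two sides, each as the data set optimised it on its own) for the hydrogen member, 7.0 kcal/mol, and that for the amino member, 8.0 kcal/mol, are about the same.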